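`CC(=O)[N-:3]/[N+:7](C)=[N:8]/C.C[C:2]#[CH:9]`

Study notes, for later: at the saddle point of this step the reacting atoms form a ring of five, N3, N7, N8, C9 and C2, and the reaction as drawn is `CC(=O)[N-:3]/[N+:7](C)=[N:8]/C.C[C:2]#[CH:9]>>CC(=O)[N:3]1[N:7](C)[N:8](C)[CH:9]=[C:2]1C`.

The step drawn here, read from left to right, is a 1,3-dipolar cycloaddition of an azimine to an alkyne.

Start with the azimine, `C/[N:8]=[N+:7](\C)[N-:3]C(C)=O`. It holds an open chain of three nitrogens, N3, N7 and N8. N3 is the end with the formal negative charge, and it carries an acetyl group. N7 is the middle nitrogen, with the formal positive charge and a methyl group of its own. N8 is the other end: it carries a methyl group and is joined to N7 by the double bond. N7-N3 is drawn as a single bond.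

The partner is propyne, `[CH:9]#[C:2]C`, a chain of three carbons with the triple bond between C2 and C9. C9 is the terminal carbon and carries one hydrogen. C2 is the inner carbon and carries the methyl group. Neither of these two carbons has a formal charge.

Now the changes. Two bonds form, both between the two molecules. N8-C9 joins the methyl-bearing end of the azimine to the hydrogen-bearing alkyne carbon. N3-C2 joins the acetyl-bearing end to the methyl-bearing alkyne carbon. N8-N7 drops to a single bond. C9-C2 goes from a triple bond to a double bond.

What is new in the product, `CC(=O)[N:3]1[C:2](C)=[CH:9][N:8](C)[N:7]1C`, is a five-membered ring of three nitrogens and two carbons, with no formal charge on any atom. Each ring nitrogen now has three single bonds: N3 bears the acetyl group, N7 and N8 a methyl group each. The ring's one double bond is C9-C2, with the hydrogen on C9 and the methyl group on C2.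

In this class two molecules meet at the saddle point; level, geometries and harmonic frequencies: B3LYP-D3(BJ)/def2-SVP; ideal gases, 298.15 K, 1 atm each; barriers count from the separated molecules. Added here are the changes in zero-point energy and thermal enthalpy and the entropy term, which is minus the temperature times the change in entropy. In electronic energy 5.6 kcal/mol, in free energy 19.5 kcal/mol: this reaction's correction comes to +13.9 kcal/mol. By itself the entropy term is +13.3 kcal/mol: two molecules that moved freely are one unit at the saddle point, and that motion is now vibration. 338 reactions of the class are counted: their median correction is +13.7 kcal/mol, and four of five run from +12.1 kcal/mol to +14.7 kcal/mol; here it lies inside that range. Adding 13.7 kcal/mol to the electronic barrier of each of these reactions gave the one in free energy to within 1.6 kcal/mol in at least four cases in five: the margin to keep. For this reaction the sum is 19.3 kcal/mol, the computed barrier 19.5 kcal/mol: a gap of 0.2 kcal/mol, inside the margin.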